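`C=C[C:6]#[N+:4][O-:2].COC(=O)[C:8](C(F)F)=[O:9]`

Notes to self: keep your eye on the five-atom ring O2, N4, C6, O9 and C8, which closes in `C=C[C:6]#[N+:4][O-:2].COC(=O)[C:8](C(F)F)=[O:9]>>C=C[C:6]1=[N:4][O:2][C@@:8](C(=O)OC)(C(F)F)[O:9]1`. The step drawn here, read from left to right, is a 1,3-dipolar cycloaddition of a nitrile oxide to a carbonyl group. Partner A is `C=C[C:6]#[N+:4][O-:2]`, which bears O2, N4 and C6, and partner B is `COC(=O)[C:8](=[O:9])C(F)F`, which bears C8 and O9.

Reading the drawing: two bonds form, C6-O9 and O2-C8. C6-N4 goes from triple to double, and O9-C8 drops to a single bond. N4-O2 is drawn single on both sides, while the plus on N4 and the minus on O2 are gone in the product. C6 carries the vinyl group. C8 carries the ester group and the difluoromethyl group.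

Open questions. How long are the two new bonds at the saddle point? Has one come further than the other? Where does the saddle point lie between the two ends? Which partner hands over electrons, what does bending each partner cost, and how high is the climb?

Start with geometry. The optimised structure has 1.97 Å for C6-O9 and 2.09 Å for O2-C8 at the transition state. For comparison, the finished ring has a C6-O9 distance of 1.36 Å at the product end of the path and an O2-C8 distance of 1.43 Å.

Now bond orders, and what they mean here: charges are IAO charges and bond orders are Wiberg bond orders in the IAO basis, at B3LYP-D3(BJ)/def2-SVP. The new bonds appear as C6-O9 with a bond order of 0.31 at the transition state and O2-C8 with a bond order of 0.30. For the bonds already present, the same structure has C6-N4 with a bond order of 2.09, O9-C8 with a bond order of 1.56 and N4-O2 with a bond order of 1.32. So how far along is each new bond? On average the two forming bonds stand at 30% of their change in bond order, and at the transition state, O2-C8 and C6-O9 are about equally far along. The saddle point is early, and along the path the bonds change in one stage.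

Which way does charge go? In the calculation, partner A has given up 0.15 e of charge at the transition state, and partner B has taken up 0.15 e of charge at the transition state.

Energies next, with the convention noted once: unless something else is named, barriers are counted from the separated molecules and given in electronic energy, in the gas phase, at ωB97M-V/def2-TZVP//B3LYP-D3(BJ)/def2-SVP. What about the price of bending the two partners into shape? Here the electronic distortion energy of partner B at B3LYP-D3(BJ)/def2-SVP in the gas phase, 5.1 kcal/mol, is smaller than that of partner A, 22.8 kcal/mol. Next to that cost comes an electronic interaction energy of -27.3 kcal/mol between the two distorted partners at the transition state at B3LYP-D3(BJ)/def2-SVP in the gas phase.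

So how high is the climb? The calculation finds a barrier that comes to 3.1 kcal/mol in electronic energy above the separated molecules at ωB97M-V/def2-TZVP//B3LYP-D3(BJ)/def2-SVP in the gas phase.

And where does the step end? At the far side of the path stands a reaction energy of -45.4 kcal/mol in electronic energy between the separate, relaxed molecules of the two sides at ωB97M-V/def2-TZVP//B3LYP-D3(BJ)/def2-SVP in the gas phase.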